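How do I read this step from its structures, and what margin do I keep on the barrier of a further step of its class?

Let us start with the drawing and with what sits at the reacting atoms: `COC[C@H:3](C)[CH2:6][N+:2](C)(C)[CH2-:9]>>C[N:2](C)[CH3:9].COC[C:3](C)=[CH2:6]`.

The reactant is one neutral molecule that carries two formal charges on adjacent atoms. N2 bears the positive charge, and its four substituents are two methyl groups, the methylene carbon C6 and C9. C9 bears the negative charge, and N2 is its only neighbouring heavy atom. C6 links N2 to C3. C3 carries H3, a methyl group and a methoxymethyl group, and the drawing gives it a defined configuration.

The step drawn here, read from left to right, is an alpha',beta elimination of a free ammonium ylide over five centres, the ylide carbon taking the beta hydrogen, giving an alkene and a tertiary amine.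

Now read the changes off the labels. The H3-C3 bond breaks and the H3-C9 bond forms in the same step. The C6-N2 bond also breaks, and this divides the molecule in two. C3-C6 rises to a double bond. On the right of the arrow, N2 is a neutral amine nitrogen and C9 is a methyl carbon bearing the former H3. C6 is a terminal alkene carbon, and neither product has a formal charge.

In the steps of this class one molecule passes through the saddle point; either barrier is a height above the reactant at its lowest located minimum; energies, harmonic frequencies and geometries are from B3LYP-D3(BJ)/def2-SVP, the gas ideal, 1 atm, 298.15 K. Three terms lead from the electronic barrier to the free energy of activation: zero-point energy, thermal enthalpy, and minus the temperature times the entropy, each as a change. This step's barrier goes from 5.4 kcal/mol in electronic energy to 3.8 kcal/mol in free energy: by -1.6 kcal/mol. The class is counted over 35 steps: their median correction is -2.9 kcal/mol, and four in five of them fall between -4.2 kcal/mol and -1.5 kcal/mol; the step told here lies inside that range. The electronic barrier of a further step, lowered by 2.9 kcal/mol, estimates the barrier in free energy; the margin, 1.4 kcal/mol, was enough for at least four in five counted steps. For this step the median correction gives 2.5 kcal/mol, the computed barrier 3.8 kcal/mol: a gap of 1.3 kcal/mol, inside the margin.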